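`CC[C:2](C)=[N+:9]=[N-:4].c1cc([C:1]#[CH:7])ccn1`

Two new bonds have to be made here, C2-C1 and N4-C7, and no bond has to break outright; you can read this off the reaction as drawn: `CC[C:2](C)=[N+:9]=[N-:4].c1cc([C:1]#[CH:7])ccn1>>CC[C@@:2]1(C)[N:9]=[N:4][CH:7]=[C:1]1c1ccncc1`.

Start on the left. C2 carries a methyl group and an ethyl group and is doubly bonded to N9, and N9 is doubly bonded to the end atom N4. N9 bears the formal positive charge, N4 the formal negative one. In the second molecule, C1 carries the pyridine ring, attached at the carbon opposite the ring nitrogen, and is triply bonded to C7, which bears a hydrogen.

Now go to the right. C2 is joined to C1 and N4 to C7, so a five-membered ring closes, with C2, N9, N4, C7 and C1 as its atoms. C2-N9 drops to a single bond, and C1-C7 drops to a double bond. The formal charges are gone from the drawing, C7 still bears its hydrogen, and C2 now has four single bonds, to the methyl group, the ethyl group, N9 and C1. The step drawn here, read from left to right, is a 1,3-dipolar cycloaddition of a diazo compound to an alkyne.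

Keep the drawing in front of you and let us walk along the path. Unless something else is named, barriers are counted from the complex of the two partners and given in electronic energy, in the gas phase, at B3LYP-D3(BJ)/def2-SVP. Bond orders are Wiberg bond orders in the IAO basis. Keep your eye on the two gaps that have to close, C2-C1 and N4-C7: the point at 3% of the stretch of the path in which the bonds change has an electronic energy at B3LYP-D3(BJ)/def2-SVP in the gas phase of 7.5 kcal/mol above the complex of the two partners, with 2.69 Å for C2-C1 (bond order 0.06), 2.50 Å for N4-C7 (0.09).

Where does the transition state lie? The transition state is reached at 32% of the stretch of the path in which the bonds change. How high is the climb? The calculation finds a 13.8 kcal/mol barrier in electronic energy above the complex of the two partners at B3LYP-D3(BJ)/def2-SVP in the gas phase. Beside it stands a 15.2 kcal/mol barrier in electronic energy above the complex of the two partners at ωB97M-V/def2-TZVP//B3LYP-D3(BJ)/def2-SVP in the gas phase. How far have the bond changes come there? Judged by how far the bond changes have come at the transition state, 26% on average (under 40% early, over 60% late), the transition state is early; the per cent of the stretch says where it lies on the way, which is another measure. Along the path the bonds change in one stage.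

Look again at C2-C1 and N4-C7: the point at 100% of the stretch of the path in which the bonds change has an electronic energy at B3LYP-D3(BJ)/def2-SVP in the gas phase of 39.6 kcal/mol below the complex of the two partners, with 1.59 Å for C2-C1 (bond order 0.94), 1.46 Å for N4-C7 (1.07). From the point at 100% of that stretch the energy has 9.4 kcal/mol yet to fall to the minimum at the product end of the path. The step has a -49.0 kcal/mol reaction energy in electronic energy between the minima at the two ends of the path at B3LYP-D3(BJ)/def2-SVP in the gas phase.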